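`C[Si](C)(C)C[C@:1]1(C)[CH:8]=[CH:7][CH2:2]1>>C[Si](C)(C)C/[C:1](C)=[CH:8]/[CH:7]=[CH2:2]`

`CC(C)(C)O[C@:1]1(C)[CH:8]=[CH:7][CH2:2]1>>CC(C)(C)O/[C:1](C)=[CH:8]/[CH:7]=[CH2:2]`

The two reactions drawn here belong to one class: read from left to right, each is an electrocyclic ring opening of a cyclobutene.

The single change between the two structures is the group on C1: the (trimethylsilyl)methyl member carries a methylene linked to a trimethylsilyl group there, and the tert-butoxy member carries an oxygen linked to a tert-butyl group. Each reactant is a four-membered carbon ring holding one carbon-carbon double bond. Around the ring, C1 is bonded to C8 and C2, the double bond joins C8 and C7, and C2 is a methylene bonded to C7. C1 also bears a methyl group in both members and has no hydrogen. The drawn change is the same in both reactions: C1-C2 breaks, and no new bond forms between separate atoms. C1-C8 rises to a double bond, C7-C2 rises to a double bond, and C8-C7 drops to a single bond. The varied group stands directly on C1, one end of the bond that breaks. Each product is an open-chain conjugated diene: C2 is its terminal methylene, and C1, at the other end, carries the methyl group and the varied group.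

All barriers here are electronic energies from one level, B3LYP-D3(BJ)/def2-SVP; a gap is called only where it is larger than 1.0 kcal/mol; one set of geometries, from the gas phase, serves both media; a barrier means, for both members, the height above the reactant at its lowest located minimum.

In the gas phase the calculation gives 32.6 kcal/mol for the (trimethylsilyl)methyl member and 24.6 kcal/mol for the tert-butoxy member; the tert-butoxy member's is the lower by 8.0 kcal/mol.

In a conductor-like polarizable continuum model of acetonitrile, the (trimethylsilyl)methyl member has a barrier of 32.3 kcal/mol and the tert-butoxy member one of 24.6 kcal/mol; between the two lies a gap of 7.7 kcal/mol, the tert-butoxy member being the lower.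

The barriers move by -0.3 kcal/mol for the (trimethylsilyl)methyl member and by 0.0 kcal/mol for the tert-butoxy member between the gas phase and the conductor-like model of acetonitrile; taken as the tert-butoxy member's barrier less the (trimethylsilyl)methyl member's, the gap is -8.0 kcal/mol in the gas phase and -7.7 kcal/mol in the conductor-like model of acetonitrile, a move of 0.3 kcal/mol.

Over 177 counted pairs, made of 120 reactions of this class, a barrier's move has a median size of 0.2 kcal/mol, a gap's move one of 0.2 kcal/mol, and eight of ten gaps move by no more than 0.4 kcal/mol; among the 110 pairs with a called gap in the gas phase the order is the same in the conductor-like model of acetonitrile for 108, the other way round for none and too close to call for 2; this pair is among those counted.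

Turning to a further pair of the class, the gap in the conductor-like model of acetonitrile is usually found within 0.4 kcal/mol of the gap in the gas phase; a single barrier moves no further here than a gap: 0.2 kcal/mol in the median against 0.2 kcal/mol; the 0.4 kcal/mol comes from the spread of the gaps' moves and says nothing of the error of the continuum model.

This pair's own move of the gap, 0.3 kcal/mol, lies within the 0.4 kcal/mol that covers eight cases of ten; and the order stands: the lower barrier is the tert-butoxy member's in the gas phase and in the conductor-like model of acetonitrile.

How often such an estimate holds was counted on some computed cases of the class; for further cases it may hold less often.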